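In `O=C(O)[C@H]1Nc2cc(Cl)cc(Cl)c2S(=O)(=O)N1[CH2:8].COC(=O)[CH:1]=[CH2:9]>>COC(=O)[CH:1][CH2:9][CH2:8]N1[C@@H](C(=O)O)Nc2cc(Cl)cc(Cl)c2S1(=O)=O`, C8 is a methylene radical centre on the ring nitrogen, and that nitrogen carries the sulfonyl group and the ring carbon bearing the carboxylic acid. C9 is the unsubstituted end of the alkene of the methyl acrylate, and C1, the other alkene carbon, bears the ester group. The change drawn is an attack of a carbon radical on an alkene that carries an acceptor group. One bond forms, C8-C9, and C9-C1 turns into a single bond; in the product the radical centre stands on C1, next to the ester group.

The forecaster reasoned that the nitrogen lone pair would feed the singly occupied orbital at C8 and that the radical should suit an electron-poor alkene. It thought the sulfonyl group would draw much of that density away, so that polar help should be only moderate. A strongly exothermic addition of a reactive primary radical should have an early transition state, with the forming bond long and the alkene only slightly distorted. The forecaster argued that the two partners attract each other before reaction and that some of this attraction would be lost at the saddle point. It reasoned that this loss would come on top of the intrinsic electronic barrier. Tightening the pair should add to the barrier as well.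

For the alkene bond the calculation yields C9-C1 of length 1.33 Å at the reactant end of the path. The new bond appears with C8-C9 measuring 2.34 Å at the transition state, beside C9-C1 measuring 1.35 Å at the saddle. The guess of 2.30 Å for C8-C9 came out 0.04 Å too short. The product has C8-C9 of length 1.54 Å in the path's last minimum and C9-C1 measuring 1.48 Å at the path's end.

For the energies, gas-phase free energy (low modes treated after Grimme, 1 atm and 298 K) is meant, counted from the two partners' complex. The source of both geometries and energies is the neural network potential OrbMol v2. The step itself has a barrier that comes to 6.8 kcal/mol. The blind guess of 7.0 kcal/mol for the barrier was 0.2 kcal/mol too high. The step closes with a reaction energy that comes to -19.4 kcal/mol between the two end minima. Only one starting conformer and arrangement of the partners was followed. The potential approximates ωB97M-V/def2-TZVPD.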